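When I look at a drawing like this, I check what sits on the atoms that have to react: `O=Cc1ccc([C:6]#[N+:9][S-:1])cc1.[CH:7]#[CH:2]>>O=Cc1ccc(-[c:6]2[n:9][s:1][cH:2][cH:7]2)cc1`. C6 carries a benzene ring, and that ring has an aldehyde group para to C6. Next to C6 stands N9, with a formal plus charge, and S1 at the end of the chain has a formal minus charge. The partner is plain acetylene: C7 and C2 each carry one hydrogen and nothing else. The product is a five-membered ring with sulfur and nitrogen bonded to each other, and the aryl group is still on C6. Two bonds must form, C6-C7 and S1-C2. C6-N9 and C7-C2 are triple bonds on the left and ring bonds on the right.

The step drawn here, read from left to right, is a 1,3-dipolar cycloaddition of a nitrile sulfide to an alkyne.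

The saddle point and the minima on both sides were optimised at B3LYP-D3(BJ)/def2-SVP in gas phase. Every other level here is a single point on those structures. How high is the barrier at the level of the geometry? What do the other levels give for this saddle point, and how far does each stand from that first number?

Energies are given in electronic energy at B3LYP-D3(BJ)/def2-SVP in the gas phase, unless something else is named, and a barrier is counted from the separated molecules. For the saddle point of this step, the geometry's own level gives a 6.3 kcal/mol barrier in electronic energy above the separated molecules at B3LYP-D3(BJ)/def2-SVP in the gas phase. With the dispersion term taken out and the basis set kept, the calculation gives a 12.1 kcal/mol barrier in electronic energy above the separated molecules at B3LYP/def2-SVP//B3LYP-D3(BJ)/def2-SVP in the gas phase. Keeping the dispersion term and changing the basis set gives a 5.9 kcal/mol barrier in electronic energy above the separated molecules at B3LYP-D3(BJ)/6-31G(d)//B3LYP-D3(BJ)/def2-SVP in the gas phase. The third single point changes both the functional and the basis set, and it comes out with an 11.4 kcal/mol barrier in electronic energy above the separated molecules at M06-2X/def2-TZVP//B3LYP-D3(BJ)/def2-SVP in the gas phase.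

And how does the step end, going from the two separate molecules to the ring? The geometry's own level has a reaction energy of -83.4 kcal/mol in electronic energy between the separate, relaxed molecules of the two sides at B3LYP-D3(BJ)/def2-SVP in the gas phase. Taking out the dispersion term, the calculation has a reaction energy of -77.4 kcal/mol in electronic energy between the separate, relaxed molecules of the two sides at B3LYP/def2-SVP//B3LYP-D3(BJ)/def2-SVP in the gas phase. The change of basis set brings a reaction energy of -84.8 kcal/mol in electronic energy between the separate, relaxed molecules of the two sides at B3LYP-D3(BJ)/6-31G(d)//B3LYP-D3(BJ)/def2-SVP in the gas phase. The third single point ends the list with a reaction energy of -83.8 kcal/mol in electronic energy between the separate, relaxed molecules of the two sides at M06-2X/def2-TZVP//B3LYP-D3(BJ)/def2-SVP in the gas phase.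

Now back to the barrier, with each level set against the geometry's own, in the same order. The dispersion term comes up for its own account here: at B3LYP-D3(BJ)/def2-SVP, in electronic energy, the D3(BJ) dispersion term lowers the barrier, counted from the separated molecules, by 5.8 kcal/mol. Next is the basis set: going from B3LYP-D3(BJ)/def2-SVP to B3LYP-D3(BJ)/6-31G(d)//B3LYP-D3(BJ)/def2-SVP, in electronic energy in the gas phase, moves the barrier, counted from the separated molecules, by 0.4 kcal/mol, which counts as about the same. Then comes the level that differs in both functional and basis set: going from B3LYP-D3(BJ)/def2-SVP to M06-2X/def2-TZVP//B3LYP-D3(BJ)/def2-SVP, in electronic energy in the gas phase, raises the barrier, counted from the separated molecules, by 5.1 kcal/mol.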